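`[N-:8]=[N+:9]=[O:2].COB(OC)[C:6]#[CH:5]`

Two bonds have to be made, O2-C5 and N8-C6, in `[N-:8]=[N+:9]=[O:2].COB(OC)[C:6]#[CH:5]>>COB(OC)[c:6]1[n:8][n:9][o:2][cH:5]1`. As drawn, no connection between atoms is lost. As drawn, from left to right, this step is a 1,3-dipolar cycloaddition of nitrous oxide to an alkyne.

On the left stands `[N-:8]=[N+:9]=[O:2]`, a chain of three atoms with N9 in the middle, a positive formal charge on N9 and a negative one on N8. Its partner `[CH:5]#[C:6]B(OC)OC` is a two-carbon unit: C6 carries the boron atom with its two methoxy groups, and C5 carries a hydrogen. The chain has two ends, N8 and O2, and the drawing sends each to a different carbon: O2 to C5, N8 to C6. N9 takes part in neither new bond, and its two neighbours remain its neighbours. Boron stays on C6 and both methoxy groups stay on boron. The product `COB(OC)[c:6]1[cH:5][o:2][n:9][n:8]1` holds a ring of five atoms, O2, N9, N8, C6 and C5, with O2-N9, N9-N8 and C5-C6 as three of its sides.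

All of that is drawing; a sceptic grants the calculation nothing in advance and wants each claim checked against a number. The ground rules come now. What follows is electronic energy at B3LYP-D3(BJ)/def2-SVP in the gas phase, with each barrier counted from the complex of the two partners, wherever nothing else is named. The bond orders are of Wiberg's kind, in the IAO basis.

How far apart do O2 and C5 stand, and N8 and C6, where the stretch of bond change opens? The point at 2% of the stretch of the path in which the bonds change has an electronic energy at B3LYP-D3(BJ)/def2-SVP in the gas phase of 15.3 kcal/mol above the complex of the two partners, with 2.36 Å for O2-C5 (bond order 0.08), 2.44 Å for N8-C6 (0.07).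

Where does the transition state lie? The transition state is reached at 36% of the stretch of the path in which the bonds change.

And how far have O2-C5 and N8-C6 come there in bond order, taken as a pair? At the transition state the two forming bonds stand, on average, at 29% of their change in bond order; under 40% counts as early and over 60% as late, so it is early; the per cent of the stretch measures something else, the place on the way.

How high is that transition state? The calculation gives a barrier that comes to 26.6 kcal/mol in electronic energy above the complex of the two partners at B3LYP-D3(BJ)/def2-SVP in the gas phase. Beside it stands a barrier that comes to 30.2 kcal/mol in electronic energy above the complex of the two partners at ωB97M-V/def2-TZVP//B3LYP-D3(BJ)/def2-SVP in the gas phase. The path runs in one stage.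

Past the transition state, how long are O2-C5 and N8-C6, and what bond orders do they carry? The point at 99% of the stretch of the path in which the bonds change has an electronic energy at B3LYP-D3(BJ)/def2-SVP in the gas phase of 28.6 kcal/mol below the complex of the two partners, with 1.37 Å for O2-C5 (bond order 1.14), 1.43 Å for N8-C6 (1.18).

At 99% of that stretch the path is not yet at its end: the energy there lies 9.8 kcal/mol above the minimum at the product end of the path. Overall, the step has a reaction energy that comes to -38.4 kcal/mol in electronic energy between the minima at the two ends of the path at B3LYP-D3(BJ)/def2-SVP in the gas phase.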